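The drawn structures are the substrate and a water molecule on the left and their counterparts on the right: `C(CCc1nc2c(cc(C(NO)=O)cc2)[nH:2][c:3]1=[O:7])c1ccccc1.[OH2:5]>>[n:2]1c2c(ccc(c2)C(=O)NO)nc(CCCc2ccccc2)[c:3]1[OH:7].[OH2:5]`. The substrate has a benzene ring fused to a second six-membered ring that contains two nitrogens. In that second ring N2 carries H2 and is bonded to C3, and C3 carries O7 as a carbonyl oxygen. The other ring carbon beside C3 bears a three-carbon chain that ends in a phenyl ring, and the benzene ring bears a hydroxamic acid group. The water holds H5 on O5. In the product O7 carries the former H5, N2 has lost H2, and O5 carries the former H2. Two bonds form, O7-H5 and H2-O5, and two break, N2-H2 and H5-O5. C3-O7 drops to a single bond, and C3-N2 gains double-bond character. The drawing shows a proton shift from a nitrogen to the oxygen of the carbonyl group beside it, with water carrying the proton.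

The forecaster had the structures, the bonds that change, the method and what was asked, but no number. The forecaster reasoned that a direct shift with no water would be very costly. It reasoned that the water bridge would relieve that cost. It argued that a lone water would be a poor base and a poor acid. The forecaster thought that the gas phase would offer nothing to stabilise the charge separation at the saddle point, so the water should not remove the cost entirely. The forecaster judged that the form with the carbonyl group would lie below the hydroxy form. It expected a mildly uphill step, and it reasoned that this would add a little to the forward barrier. The forecaster judged the hydroxamic acid group too remote to have much effect, and it thought the chain beside C3 would be largely a spectator. The forecaster reasoned that an uphill step would make the transition state somewhat late. It expected H2 to have largely left N2 there. The forecaster assumed that a nitrogen bond to a shared proton would be a little longer than an oxygen one. The forecaster reasoned that this would apply to the two distances around H2 in the transition state.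

A neural network potential named OrbMol v2 supplied both energies and geometries. The potential approximates ωB97M-V with def2-TZVPD. Each electronic energy includes a correction from a small network trained on related steps at the potential's target DFT level. For this case, gas-phase electronic energy is meant, counted from the partners' complex. The computation returns a 17.6 kcal/mol barrier. The blind forecast of 17.0 kcal/mol for the barrier turned out 0.6 kcal/mol too low. Beside that barrier stands an energy change of 4.1 kcal/mol between the path's two minima, where the products remain together as one complex. Just one starting conformer and arrangement of the partners was followed.

Next comes the saddle point itself. Wiberg bond orders are those of GFN2-xTB. Around the ring, the optimised structure has a C3-N2 bond order of 1.37 at the transition state and a C3-O7 bond order of 1.36. Around H5 the same structure has an O7-H5 bond order of 0.40 and an H5-O5 bond order of 0.45. Around H2 it has an N2-H2 bond order of 0.43 and an H2-O5 bond order of 0.45.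

The distances complete the account. On the two sides of the step, H5 shows an H5-O5 distance of 0.98 Å at the path's reactant end and O7-H5 at 0.99 Å at the path's product end. Its partners O5 and O7 give H5-O5 of length 1.21 Å in the transition structure and O7-H5 at 1.23 Å in the transition state. On the two sides of the step, H2 shows an N2-H2 distance of 1.02 Å at the path's start and H2-O5 at 0.98 Å at the end of the path. The nitrogen side of H2 gives N2-H2 at 1.28 Å at the saddle. The guess of 1.29 Å for N2-H2 proved 0.01 Å too long. The oxygen side of H2 gives H2-O5 at 1.23 Å at the saddle point. The forecast of 1.22 Å for H2-O5 lay 0.01 Å too short. Electronic energies contain no zero-point energy, while a hydrogen moves in this step.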